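`[NH2:8][c:9]1c(C(c2ccc[nH]2)=O)c[n:7][n:3]1-[c:6]1[c:1]([F:4])cc(c[cH:5]1)F`

The groups that flank the moving bond N3-C6 belong to a pyrazole and a difluorophenyl ring, drawn here with a pyrrolyl ketone on the pyrazole carbon beside C9: `[NH2:8][c:9]1c(C(c2ccc[nH]2)=O)c[n:7][n:3]1-[c:6]1[c:1]([F:4])cc(c[cH:5]1)F`. Around N3-C6, C9 bears an amino group, N7 is bare, C1 bears a fluorine and C5 bears a hydrogen. No bond forms or breaks: this is a turn about the bond between two aromatic rings, through the plane. Start and end are drawn alike, and the motion to follow is the turn of the aryl ring about N3-C6. A neural network potential named OrbMol v2 supplied both energies and geometries.

The forecaster read the amino group as keeping one hydrogen bonded to the neighbouring ketone oxygen, which left H8 pointing towards the aryl ring. On that reading the start had to be clearly twisted, for the amino group on C9 could not sit comfortably in the plane of a ring with a substituent beside the bond, and the modest conjugation across N3-C6 could not hold the rings flat. The forecaster placed the fluorine on the side of N7, away from the bulkier amino group, perhaps with a weak contact between H8 and the aryl ring. In the flat form two penalties were seen to arise together: H8 pressing against H5, and the lone pair on N7 facing the fluorine lone pairs, a repulsion judged more electrostatic than steric. Relief was counted too, from pyramidalising of the amino group, splaying of the outer bonds, recovered conjugation and the wide exterior angles of the pyrazole. The forecaster therefore judged the clash moderate, not severe, and settled on a barrier to match.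

The calculated path runs over a single saddle point. At the transition state C9 faces C5 and N7 faces C1. The twist of one ring against the other moves from about 60° through 11° in the transition state to about 65°. The torsion angle C9-N3-C6-C1 is 167° in the transition state. The atoms of the contacts can be read off the drawing: H8 sits on the amino nitrogen of C9, H5 on C5 and F4 on C1, with N7 bonded to N3 in the pyrazole. On the edge where C9 faces C5, the closest contact at the transition state is H8···H5 at 1.81 Å. On the edge where N7 faces C1, the closest contact at the transition state is N7···F4 at 2.56 Å. The angle N3-C6-C1 reads 122° at the saddle, against 121° before the turn and 120° after the turn. Before the turn N3-C6 is 1.41 Å, at the transition state 1.42 Å, after the turn 1.41 Å. The potential stands in for ωB97M-V/def2-TZVPD. The energies along this path come next. Counting starts at the first minimum, with gas-phase electronic energy. The turn passes over a 10.2 kcal/mol barrier. The barrier rests on a single starting conformer. The end lies at 0.5 kcal/mol against the start, which counts as level. A second flat form, C9 beside C1, was left out. The forecast can now be tested on the start and on the barrier. On the twist at the start the forecaster gave 52°, which is about 8° too narrow. For the barrier the guess came to 5.0 kcal/mol, 5.2 kcal/mol too low.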